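What happens in this step, `C/[C:7](CC#N)=[S+:3]\[O-:1].N#C[C:9]#[C:5]C#N>>C[C@:7]1(CC#N)[S:3][O:1][C:5](C#N)=[C:9]1C#N`, and how high is its barrier?

Two bonds have to be made, C7-C9 and O1-C5, and the two multiple bonds to be reduced in order are C7-S3 and C9-C5. The step drawn here, read from left to right, is a 1,3-dipolar cycloaddition of a sulfine (a thiocarbonyl oxide) to an alkyne.

Take the sulfine, `C/[C:7](CC#N)=[S+:3]\[O-:1]`, to begin with. Its carbon C7 carries a methyl group and a cyanomethyl group and is double-bonded to the sulfur S3. S3 holds the oxygen O1 by a single bond, and the drawing places a formal positive charge on S3 and a formal negative charge on O1. The three atoms C7, S3 and O1 make a chain, and its two ends, C7 and O1, are the atoms that take up the new bonds.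

The alkyne, `N#C[C:9]#[C:5]C#N`, has C9 and C5 joined by a triple bond, and each of these two carbons carries one cyano group. C7 bonds to C9, and O1 bonds to C5. At the saddle point the reacting atoms C7, S3, O1, C5 and C9 form a ring of five atoms.

The product, `C[C@:7]1(CC#N)[S:3][O:1][C:5](C#N)=[C:9]1C#N`, holds a new five-membered ring of C7, S3, O1, C5 and C9, and it carries no formal charges. In this ring C7-S3 drops to a single bond and C9-C5 drops to a double bond. C7 now bears the methyl group, the cyanomethyl group, S3 and C9, and it is a stereocentre as drawn. C5 bears O1 and its cyano group, and C9 keeps its cyano group.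

The geometries come from B3LYP-D3(BJ)/def2-SVP; the barriers, electronic energies in the gas phase, count from the separated molecules. This step's barrier is 10.3 kcal/mol at B3LYP-D3(BJ)/def2-SVP and 19.3 kcal/mol at ωB97M-V/def2-TZVP: it moves by +9.0 kcal/mol. Of its class 511 steps are computed alike: for them that move has a median of +10.6 kcal/mol, and eight of ten lie between +9.5 kcal/mol and +11.7 kcal/mol: this step lies under the lower end of that span. What to allow for on a next step of this class computed alike: 1.1 kcal/mol around the barrier at B3LYP-D3(BJ)/def2-SVP with the class's median added, as in eight of ten or more of these steps. This step's own sum, 20.9 kcal/mol, misses its barrier at ωB97M-V/def2-TZVP by 1.6 kcal/mol: more than the allowance.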